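`FC(F)(F)/[CH:3]=[CH:1]/COC/[CH:8]=[CH:4]/[C:6](Cl)=[CH2:5]`

Let us start with what sits where on the board. C3 carries the trifluoromethyl group and is double-bonded to C1. C1 carries a methylene of the tether, which runs through an ether oxygen and another methylene to C8. C8 is double-bonded to C4, C4 is joined to C6, and C6 carries the chlorine and is double-bonded to the methylene end C5. We write the step out in full: `FC(F)(F)/[CH:3]=[CH:1]/COC/[CH:8]=[CH:4]/[C:6](Cl)=[CH2:5]>>FC(F)(F)[C@@H:3]1[CH2:5][C:6](Cl)=[CH:4][C@H:8]2COC[C@H:1]21`. The step drawn here, read from left to right, is an intramolecular Diels-Alder reaction.

Two bonds form, C5-C3 and C8-C1. C6-C4 rises to a double bond, while C5-C6, C4-C8 and C3-C1 each drop to a single bond. The drawn product has a six-membered carbocycle fused to a five-membered ring that holds the ether oxygen.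

What would one expect from these structures? The forecaster reasoned that the trifluoromethyl group should help the cycloaddition and that the chlorine on C6 should be a weak perturbation. It judged that neither partner was strongly activated, and it inferred a figure for the barrier from that. The forecaster reasoned that the tether would hold C1 and C8 close, so C8-C1 should change before C5-C3. A moderately activated dienophile should place the transition state centrally, the forecaster argued. It expected both bonds to form in one motion, on a path of one stage.

Now we walk the path, and we fix our terms on the board: the setting, unless another is named: electronic energy, B3LYP-D3(BJ)/def2-SVP, the gas phase, with a barrier measured from the minimum at the reactant end of the path. Bond orders are Wiberg bond orders in the IAO basis.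

Our eyes stay on C5-C3 and C8-C1. The point at 4% of the stretch of the path in which the bonds change has an electronic energy at B3LYP-D3(BJ)/def2-SVP in the gas phase of 9.3 kcal/mol above the minimum at the reactant end of the path, with 2.72 Å for C5-C3 (bond order 0.06), 2.63 Å for C8-C1 (0.06).

Where does the transition state lie? The transition state lies at 45% of the stretch of the path in which the bonds change.

How high is the climb? For the climb we get a barrier of 22.5 kcal/mol in electronic energy above the minimum at the reactant end of the path at ωB97M-V/def2-TZVP//B3LYP-D3(BJ)/def2-SVP in the gas phase. Next to it on the board goes a barrier of 17.8 kcal/mol in electronic energy above the minimum at the reactant end of the path at B3LYP-D3(BJ)/def2-SVP in the gas phase. The blind forecast of 24.0 kcal/mol for the barrier in electronic energy above the minimum at the reactant end of the path at B3LYP-D3(BJ)/def2-SVP in the gas phase proved 6.2 kcal/mol too high.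

How far have the bonds come at that saddle point? The blind forecast that the transition state would be central does not hold: judged by how far the bond changes have come at the transition state, 33% on average (under 40% early, over 60% late), the transition state is early; the per cent of the stretch says where it lies on the way, which is another measure.

Where along the stretch do the two new bonds reach their midpoint? C5-C3 has made half of its change by 54% of the stretch of the path in which the bonds change, and C8-C1 has made half of its change by 56% of that stretch. As to the sequence of the two, the blind forecast that C8-C1 would change before C5-C3 along the path stays open: the calculation does not settle it. The forecast that the path would run in one stage holds: along the path the bonds change in one stage.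

We come back to C5-C3 and C8-C1 on the other side of the saddle. The point at 99% of the stretch of the path in which the bonds change has an electronic energy at B3LYP-D3(BJ)/def2-SVP in the gas phase of 23.9 kcal/mol below the minimum at the reactant end of the path, with 1.65 Å for C5-C3 (bond order 0.94), 1.68 Å for C8-C1 (0.92).

The path goes on beyond the point at 99% of that stretch: the energy there is still 18.3 kcal/mol above the minimum at the product end of the path. The calculation gives a -42.2 kcal/mol reaction energy in electronic energy between the minima at the two ends of the path at B3LYP-D3(BJ)/def2-SVP in the gas phase.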